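In `O=c1o[cH:5][cH:2][cH:6][cH:1]1`, C1 lies next to the ring carbonyl carbon and C5 next to the ring oxygen, and each bears one hydrogen; in `C[C:3](Cl)=[CH2:4]`, C3 bears a methyl group and a chlorine atom, and C4 is a methylene end. The product side is `C[C@:3]1(Cl)[C@@H:1]2C(=O)O[C@@H:5]([CH:2]=[CH:6]2)[CH2:4]1`. As drawn, from left to right, this step is a Diels-Alder reaction of a 2-pyrone with an alkene. The pyrone is a six-membered ring of five carbons and one oxygen, in which the double bonds C1-C6 and C2-C5 are joined by the single bond C6-C2. The alkene has one double bond, C3-C4. The product is a bicyclic lactone. C1-C3 and C5-C4 are the new bonds, and no bond breaks. C1-C6 drops to a single bond, C2-C5 drops to a single bond, C6-C2 rises to a double bond, and C3-C4 drops to a single bond. C1 and C5 are the bridgeheads of the product, linked by three two-atom bridges: the carbonyl carbon with the ring oxygen, C6 with C2, and C3 with C4. In the product, C3 has bonds to the methyl group, the chlorine atom, C1 and C4, and C5 has bonds to the ring oxygen, C2, C4 and its hydrogen. The geometries come from B3LYP-D3(BJ)/def2-SVP and stay the same at both levels; the comparison is of electronic energies in the gas phase; each reaction energy is taken between the separate, relaxed molecules of the two sides. The reaction energy of this step is -25.3 kcal/mol at B3LYP-D3(BJ)/def2-SVP, -18.5 kcal/mol at B3LYP-D3(BJ)/def2-TZVP; the shift is +6.8 kcal/mol. Over 317 counted steps of this class, the median shift is +7.0 kcal/mol, with eight of ten between +6.2 kcal/mol and +8.4 kcal/mol; among those counted, this step lies inside that span. With a further step of this class in hand, add 7.0 kcal/mol to its reaction energy at B3LYP-D3(BJ)/def2-SVP to estimate the one at B3LYP-D3(BJ)/def2-TZVP, usually to within 1.4 kcal/mol, that span's farthest reach from its median; it is the shift's spread that the margin measures: how near either level comes to the true value is another matter. This step by the rule: -25.3 kcal/mol plus 7.0 kcal/mol comes to -18.3 kcal/mol; the value computed at B3LYP-D3(BJ)/def2-TZVP is -18.5 kcal/mol, a gap of 0.2 kcal/mol, inside the margin.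

How often such an estimate holds was counted on some computed cases of the class; for further cases it may hold less often.

On the same geometries the more reliable ωB97M-V/def2-TZVP gives this step a reaction energy of -30.0 kcal/mol.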